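Let us start with what stands on the board. The reactant `[CH2:7]=[CH:10][CH2:1][O:2][c:11]1[cH:6][cH:8][cH:9]cc1OC` is a benzene ring with two oxygen substituents on neighbouring carbons: a methoxy group on one, an allyloxy group on C11. On the other side of C11 sits C6, which bears only a hydrogen. The allyl chain runs from O2 through C1 and C10 to the terminal methylene C7. In the product `[CH2:1]=[CH:10][CH2:7][C@H:6]1[CH:8]=[CH:9]C=C(OC)[C:11]1=[O:2]` the chain hangs on C6 by its other end. So C6-C7 forms and O2-C1 breaks, and C11-O2 rises to a double bond. In the chain, C1-C10 rises to a double bond and C10-C7 drops to a single bond. The atoms O2, C1, C10, C7, C6 and C11 make up the ring of six at the transition state, which has the chair shape, and the change at C8-C9 lies outside that ring.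

What would one say from the drawing alone? The forecaster reasoned that giving up the benzene ring's cyclic conjugation should be the main cost of the climb. It thought that the cost of the breaking carbon-oxygen bond would be partly paid back by the forming carbon-carbon bond. The forecaster argued that the neighbouring methoxy group should ease the climb somewhat. For the energy of the step, the forecaster expected a product above the reactant, and it reasoned that the new carbonyl and the new carbon-carbon bond would repay a good part of the loss.

Now we need a convention: barriers are counted from the reactant at its lowest located minimum; unless something else is named they are given in electronic energy, in the gas phase, at ωB97M-V/def2-TZVP//B3LYP-D3(BJ)/def2-SVP. For this saddle point we write down a barrier of 38.0 kcal/mol in electronic energy above the reactant at its lowest located minimum at ωB97M-V/def2-TZVP//B3LYP-D3(BJ)/def2-SVP in the gas phase. On the height of the climb, the blind forecast of 31.0 kcal/mol for the barrier in electronic energy above the reactant at its lowest located minimum at ωB97M-V/def2-TZVP//B3LYP-D3(BJ)/def2-SVP in the gas phase lies 7.0 kcal/mol under the calculated value. The blind forecast of 5.0 kcal/mol for the reaction energy in electronic energy between the separate, relaxed molecules of the two sides at ωB97M-V/def2-TZVP//B3LYP-D3(BJ)/def2-SVP in the gas phase lies 2.7 kcal/mol under the calculated value.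

That was one kind of energy, so let us walk through the others. With the vibrations at rest included, going from electronic energy to electronic energy with zero-point energy at B3LYP-D3(BJ)/def2-SVP in the gas phase lowers the barrier, counted from the reactant at its lowest located minimum, by 1.3 kcal/mol. The next rung of the ladder is a barrier of 36.3 kcal/mol in enthalpy above the reactant at its lowest located minimum at ωB97M-V/def2-TZVP//B3LYP-D3(BJ)/def2-SVP in the gas phase. Then comes the free energy: going from electronic energy to free energy (harmonic, 1 atm) at B3LYP-D3(BJ)/def2-SVP in the gas phase moves the barrier, counted from the reactant at its lowest located minimum, by 0.1 kcal/mol, which counts as about the same. The standard state of a free energy for dissolved species is a fixed reference concentration per litre in place of a fixed reference pressure of gas. With the soft vibrations handled separately and that concentration as reference, the calculation gives a barrier of 37.5 kcal/mol in free energy (low modes after Grimme, 1 M) above the reactant at its lowest located minimum at ωB97M-V/def2-TZVP//B3LYP-D3(BJ)/def2-SVP in the gas phase.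

The remaining question is where we begin to count. The path downward from the saddle point ends in a minimum of its own, and counting from there we get a barrier of 37.1 kcal/mol in electronic energy above the minimum at the reactant end of the path at ωB97M-V/def2-TZVP//B3LYP-D3(BJ)/def2-SVP in the gas phase.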